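`[H]/N=[C:1](\N[C:8](C)=[O:3])[CH:5]=O`

Exam question: for the step below, how far does the barrier depend on the calculation used, does this step go with its class, and what allowance does a next step of the class need? Answer: as drawn, C1 bears an imino group, the formyl carbon C5 and an amide nitrogen; that nitrogen carries a hydrogen and joins C1 to the carbonyl carbon C8, which bears a methyl group and the oxygen O3: `[H]/N=[C:1](\N[C:8](C)=[O:3])[CH:5]=O>>[H]/N=[C:1]1\N[C@:8]1(C)[O:3][CH:5]=O`. The bonds that change in this step: a carbon-carbon bond forms, a carbon-oxygen bond forms, a carbon-carbon bond breaks and a carbon-oxygen double bond becomes a single bond; the members of its class, steps that start from one molecule, drawn from two public data sets and recomputed here, share this pattern. Membership goes by the changing bonds and by which of them share an atom, not by what else the molecule bears; the largest member has 10 non-hydrogen atoms. The reactant is one open-chain molecule with two carbonyl groups, the formyl group at C5 and the acetyl carbonyl at C8, linked through C1 and the amide nitrogen. C1-C5 breaks and C5-O3 forms, which hands the formyl group from carbon to oxygen. C8-C1 forms and C8-O3 drops to a single bond. The reacting atoms form a ring of four atoms at the saddle point. In the product, a three-membered ring of C1, C8 and the amide nitrogen is new; C1 bears the imino group, C8 bears the methyl group and O3, and O3 carries C5, now the carbon of a formate ester. On geometries from B3LYP-D3(BJ)/def2-SVP throughout: electronic energies in the gas phase, with barriers from the minimum at the reactant end of the path. This step's barrier reads 89.3 kcal/mol at M06-2X/def2-TZVP and 90.4 kcal/mol at ωB97M-V/def2-TZVP, a move by +1.1 kcal/mol. The class's own record, 119 steps computed alike: a median move of +0.6 kcal/mol, eight of ten from -1.3 kcal/mol to +2.0 kcal/mol: this step lies inside that span. The class moves by +0.6 kcal/mol in the median, by less than its allowance; on a single step the median may help or not; the barrier at ωB97M-V/def2-TZVP of a next step computed alike is estimated by its barrier at M06-2X/def2-TZVP with the class's median added, give or take 1.9 kcal/mol: in the class itself that held for eight of ten or more of the steps. Taken as it is, this step's barrier at M06-2X/def2-TZVP misses the one at ωB97M-V/def2-TZVP by 1.1 kcal/mol; adding the median gives 89.9 kcal/mol and leaves 0.5 kcal/mol: within the allowance. This step is one of the 119 steps counted.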